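The two partners are `N[C:2](=[O:4])O` and `[H]/[N:7]=[C:5](/C)N`. In the first, the carbon C2 carries an amino group, a hydroxyl group and the doubly bonded oxygen O4. In the second, the carbon C5 carries a methyl group, an amino group and the doubly bonded nitrogen N7, which bears one hydrogen. The product `C[C:5]1(N)[NH:7][C:2](N)(O)[O:4]1` is a ring of four atoms, C2, O4, C5 and N7. Two bonds are new. N7-C2 forms, and C5-O4 forms. C2-O4 drops to a single bond, and C5-N7 drops to a single bond. All four substituents stay where they were, so each ring carbon ends with four single bonds.

From the structures alone, the forecaster reasoned that a closure of four centres would avoid a flat, symmetric course and would run as a polar event. The forecaster pictured the lone pair on N7 as the nucleophile, pushed by the neighbouring amino group, and it thought that C2 would still be the electrophilic centre. The attack of N7 on C2 was therefore expected to come first, with negative character expected to build on O4 and an iminium-like character expected on C5. Only then would O4 swing onto C5, so the forecaster expected a path in two stages through a single saddle. The forecaster argued that the barrier should be raised by the small ring being made, by the loss of both double bonds and by charge separation that the medium would leave unsupported. The forecaster judged that both bonds should be made to a large extent before the system relaxes, and it concluded that the transition state would be late.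

Two conventions are needed for following the path. For the energies, barriers are counted from the complex of the two partners; unless something else is named they are given in electronic energy, in the gas phase, at B3LYP-D3(BJ)/def2-SVP. For the bonds, by bond order is meant the Wiberg bond order in the IAO basis.

The place to look near the reactant end is the pair of new contacts across the ring: at 25% of the stretch of the path in which the bonds change the electronic energy at B3LYP-D3(BJ)/def2-SVP in the gas phase is 41.2 kcal/mol above the complex of the two partners, with N7-C2 at 1.88 Å (bond order 0.34), C5-O4 at 2.52 Å (0.01). On the sequence of the two new bonds: the blind forecast that N7-C2 would change before C5-O4 along the path holds: along the path N7-C2 changes before C5-O4. On the number of stages: the forecast that the path would run in two stages does not hold: along the path the bonds change in one stage.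

Where does the top of the path lie? The calculation gives the answer as follows: the transition state lies at 59% of the stretch of the path in which the bonds change. On its character: the blind forecast that the transition state would be late does not hold: judged by how far the bond changes have come, the transition state is central. The height found there is a 53.5 kcal/mol barrier in electronic energy above the complex of the two partners at B3LYP-D3(BJ)/def2-SVP in the gas phase. With the energy taken again on the same geometry, the calculation gives a 49.3 kcal/mol barrier in electronic energy above the complex of the two partners at ωB97M-V/def2-TZVP//B3LYP-D3(BJ)/def2-SVP in the gas phase. On the height: the blind forecast of 39.0 kcal/mol for the barrier in electronic energy above the complex of the two partners at B3LYP-D3(BJ)/def2-SVP in the gas phase came out 14.5 kcal/mol too low.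

What remains to be looked at is the oxygen end of the ring close to the product side: at 97% of the stretch of the path in which the bonds change the electronic energy at B3LYP-D3(BJ)/def2-SVP in the gas phase is 43.2 kcal/mol above the complex of the two partners, with N7-C2 at 1.46 Å (bond order 0.95), C5-O4 at 1.59 Å (0.74).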